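`c1cc[c:8]([O:1]/[CH:4]=[N:6]/C2OCCO2)cc1`

Two bonds define this case: C8-N6 has to form and C8-O1 has to break in `c1cc[c:8]([O:1]/[CH:4]=[N:6]/C2OCCO2)cc1>>c1cc[c:8]([N:6](C2OCCO2)[CH:4]=[O:1])cc1`. On the left, the phenyl carbon C8 is bonded to O1, and C4, which carries one hydrogen, links O1 to N6. On the right, C8 is bonded to N6, and C4 still stands between the same two atoms. O1-C4 rises to a double bond and C4-N6 drops to a single bond. Throughout, N6 keeps the ring with two oxygen atoms. The step drawn here, read from left to right, is a Chapman rearrangement.

How high is the barrier to this shift of C8 from O1 to N6? How does the quoted number move from one kind of energy to the next? And how does it move from one level of theory to another?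

A convention comes first: unless something else is named, an energy here is an electronic energy at ωB97M-V/def2-TZVP on geometries from B3LYP-D3(BJ)/def2-SVP in the gas phase, and a barrier is counted from the reactant at its lowest located minimum. In these terms the step faces a barrier of 44.4 kcal/mol in electronic energy above the reactant at its lowest located minimum at ωB97M-V/def2-TZVP//B3LYP-D3(BJ)/def2-SVP in the gas phase. The kinds of energy then follow in turn, and zero-point energy brings a barrier of 42.5 kcal/mol in electronic energy with zero-point energy above the reactant at its lowest located minimum at ωB97M-V/def2-TZVP//B3LYP-D3(BJ)/def2-SVP in the gas phase. Enthalpy brings a barrier of 42.5 kcal/mol in enthalpy above the reactant at its lowest located minimum at ωB97M-V/def2-TZVP//B3LYP-D3(BJ)/def2-SVP in the gas phase. The calculation then arrives at a barrier of 42.0 kcal/mol in free energy (harmonic, 1 atm) above the reactant at its lowest located minimum at ωB97M-V/def2-TZVP//B3LYP-D3(BJ)/def2-SVP in the gas phase.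

In the treatment of low modes after Grimme, each vibration's entropy lies between that of a harmonic oscillator and that of a free rotor, the softer vibrations standing closer to the rotor, while zero-point energy and enthalpy stay harmonic. That treatment yields a barrier of 42.3 kcal/mol in free energy (low modes after Grimme, 1 atm) above the reactant at its lowest located minimum at ωB97M-V/def2-TZVP//B3LYP-D3(BJ)/def2-SVP in the gas phase. With the molar standard state, the harmonic treatment yields a barrier of 42.0 kcal/mol in free energy (harmonic, 1 M) above the reactant at its lowest located minimum at ωB97M-V/def2-TZVP//B3LYP-D3(BJ)/def2-SVP in the gas phase. The treatment after Grimme, on that same standard state, yields a barrier of 42.3 kcal/mol in free energy (low modes after Grimme, 1 M) above the reactant at its lowest located minimum at ωB97M-V/def2-TZVP//B3LYP-D3(BJ)/def2-SVP in the gas phase.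

The level of theory is the remaining question, and here the geometries stay as they are. With the saddle point and the minima on both sides kept as optimised at B3LYP-D3(BJ)/def2-SVP, the barrier in electronic energy above the reactant at its lowest located minimum in the gas phase comes to 44.8 kcal/mol at B3LYP-D3(BJ)/def2-SVP, 49.5 kcal/mol at M06-2X/6-31G(d), 44.9 kcal/mol at PBE0-D3(BJ)/def2-SVP, 43.9 kcal/mol at ωB97X-D/6-311+G(d,p) and 44.4 kcal/mol at ωB97M-V/def2-TZVP. What does each level do against the level of the geometries? Set against B3LYP-D3(BJ)/def2-SVP, M06-2X/6-31G(d)//B3LYP-D3(BJ)/def2-SVP raises the barrier, counted from the reactant at its lowest located minimum, by 4.7 kcal/mol, both in electronic energy in the gas phase. In the same comparison, set against B3LYP-D3(BJ)/def2-SVP, PBE0-D3(BJ)/def2-SVP//B3LYP-D3(BJ)/def2-SVP moves the barrier, counted from the reactant at its lowest located minimum, by 0.1 kcal/mol, which counts as about the same, both in electronic energy in the gas phase. Likewise, set against B3LYP-D3(BJ)/def2-SVP, ωB97X-D/6-311+G(d,p)//B3LYP-D3(BJ)/def2-SVP moves the barrier, counted from the reactant at its lowest located minimum, by 0.9 kcal/mol, which counts as about the same, both in electronic energy in the gas phase.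

That leaves the other end of the path, the product drawn on the right. The path shows a -20.0 kcal/mol reaction energy in electronic energy between the minima at the two ends of the path at B3LYP-D3(BJ)/def2-SVP in the gas phase. The step ends with a -18.0 kcal/mol reaction energy in electronic energy between the minima at the two ends of the path at ωB97M-V/def2-TZVP//B3LYP-D3(BJ)/def2-SVP in the gas phase.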